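Which bonds, named by their atom labels, have to be made and broken in `C[C:7](C)=[CH2:5].O=[C:6]=[CH:3][CH3:2]>>C[C:7](C)([C:6](=O)[CH:3]=[CH2:2])[CH3:5]`? What changes in this step is this: a carbon-carbon bond forms, a carbon-hydrogen bond forms, a carbon-hydrogen bond breaks, a carbon-carbon single bond becomes a double bond and two carbon-carbon double bonds become single bonds; the class of this step holds steps that start from two molecules, taken from a public data set and computed anew, that share one pattern of such changes with it. Of a structure only the changing bonds, and which of them have an atom in common, decide on membership; 10 non-hydrogen atoms is the largest member's size.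

You make C5-H2 and C7-C6, and you break C2-H2. What are the two molecules that carry these atoms? One is the ketene `[CH3:2][CH:3]=[C:6]=O`: its carbon C6 is doubly bonded to oxygen and to C3, and C3 carries one hydrogen and the methyl carbon C2. H2 is one of the three hydrogens on C2. The other is the alkene `[CH2:5]=[C:7](C)C`: C5 is its methylene end, and C7, the far end of the double bond, carries two methyl groups. Where does H2 go? It passes from C2 to C5, and C7 bonds to C6, the central carbon of the ketene. What happens to the remaining bonds? C3-C2 rises to a double bond, C6-C3 drops to a single bond, and C7-C5 drops to a single bond. At the saddle point the reacting atoms form a ring of six atoms: H2, C2, C3, C6, C7 and C5. What is new in the ketone `[CH2:2]=[CH:3][C:6](=O)[C:7](C)(C)[CH3:5]`? C7 now bears three methyl groups and the carbonyl carbon C6, and C3 and C2 form a vinyl group on C6.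

Geometries from B3LYP-D3(BJ)/def2-SVP; on them electronic energies in the gas phase, barriers from the separated molecules. 40.9 kcal/mol at B3LYP/def2-SVP, 33.5 kcal/mol at B3LYP-D3(BJ)/def2-SVP: this step's barrier moves by -7.4 kcal/mol between the two. Eight of ten of the 41 steps of its class computed alike show a move between -9.9 kcal/mol and -6.2 kcal/mol, with a median of -7.9 kcal/mol: this step lies inside that span. With the median of the class added, the barrier at B3LYP/def2-SVP met the one at B3LYP-D3(BJ)/def2-SVP within 2.0 kcal/mol in eight of ten or more of the counted steps; the same sum and allowance serve for a next step computed alike. This step itself: 40.9 kcal/mol at B3LYP/def2-SVP against 33.5 kcal/mol at B3LYP-D3(BJ)/def2-SVP, 7.4 kcal/mol apart; with the median added 33.0 kcal/mol, 0.5 kcal/mol apart: within the allowance. The 41 steps counted include this step.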